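Start with the groups on the reacting atoms. The azide `COC(=O)[N:1]=[N+:9]=[N-:7]` carries an ester group on N1, and N1 is joined through N9 to the terminal N7, which bears nothing further. The alkene `C[C:6]([N+](=O)[O-])=[CH2:3]` has a bare methylene end at C3, while C6 bears both a methyl group and a nitro group. Each end of the azide can reach either carbon, so two different rings of five atoms can close from this one pair of molecules.

The fork is a matter of which nitrogen meets which carbon. On the substituted carbon at terminal nitrogen path, drawn as `COC(=O)[N:1]=[N+:9]=[N-:7].C[C:6]([N+](=O)[O-])=[CH2:3]>>COC(=O)[N:1]1[N:9]=[N:7][C@:6](C)([N+](=O)[O-])[CH2:3]1`, N1-C3 forms and N7-C6 forms, and the product is `COC(=O)N1C[C@@](C)([N+](=O)[O-])N=N1`. On the substituted carbon at substituted nitrogen path, drawn as `COC(=O)[N:1]=[N+:9]=[N-:7].C[C:6]([N+](=O)[O-])=[CH2:3]>>COC(=O)[N:1]1[N:9]=[N:7][CH2:3][C@@:6]1(C)[N+](=O)[O-]`, N1-C6 forms and N7-C3 forms, and the product is `COC(=O)[N:1]1[N:9]=[N:7][CH2:3][C@@:6]1(C)[N+](=O)[O-]`. Two bonds form on each path, one at each end of the azide. On either path N1-N9 drops to a single bond and C3-C6 drops to a single bond. In each product ring N1 keeps the ester group, and C6 keeps the methyl and the nitro group. In one ring C3 stands next to N1 and C6 next to N7. In the other ring C6 stands next to N1 and C3 next to N7.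

The forecaster reasoned that the nitro group would polarize the alkene and make C3 its electrophilic end. The forecaster mistakenly argued that N7 would be the nucleophilic end of the azide, while the ester group would leave N1 as the electrophilic end; in an azide the substituted nitrogen, here N1, is the nucleophilic end and the terminal nitrogen the electrophilic one. On the forecaster's mistaken premise, a pairing of N7 with C3 and of N1 with C6 should give the best match of charge and orbitals. The forecaster judged, on the same premise, that the opposite pairing would be a mismatch in both. The forecaster also judged that the ester nitrogen beside the carbon with methyl and nitro would count against the supposedly matched pairing, but that the electronic preference would outweigh this. The forecaster expected that the substituted carbon at substituted nitrogen path would have the lower barrier.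

On the energies, the level is ωB97M-V/def2-TZVP//B3LYP-D3(BJ)/def2-SVP in the gas phase, the energies are given in electronic energy and a barrier is counted from the separated molecules, unless something else is named. The blind forecast that the substituted carbon at substituted nitrogen path would have the lower barrier does not hold: the barrier in electronic energy above the separated molecules at ωB97M-V/def2-TZVP//B3LYP-D3(BJ)/def2-SVP in the gas phase on the substituted carbon at terminal nitrogen path, 19.5 kcal/mol, and that on the substituted carbon at substituted nitrogen path, 20.2 kcal/mol, are about the same.

What do the two saddle points look like? The bond orders are of Wiberg's kind, in the IAO basis and the charges are IAO charges, at B3LYP-D3(BJ)/def2-SVP. At either transition state the reacting atoms form a ring of five atoms, and the two forming bonds can be read side by side. In the optimised structures, N1-C3 at the transition state of the substituted carbon at terminal nitrogen path, 2.06 Å, is shorter than N7-C6, 2.25 Å. For the rival pairing, N7-C3 at the transition state of the substituted carbon at substituted nitrogen path, 2.06 Å, is shorter than N1-C6, 2.14 Å. As for the position along the path, the transition state is early in both paths.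

Now the two barriers as a pair. In the calculation, the barrier in electronic energy above the separated molecules at ωB97M-V/def2-TZVP//B3LYP-D3(BJ)/def2-SVP in the gas phase of the substituted carbon at substituted nitrogen path and that of the substituted carbon at terminal nitrogen path lie 0.7 kcal/mol apart, which counts as about the same. The substituted carbon at terminal nitrogen path and the substituted carbon at substituted nitrogen path lie too close to name a winner.

The saddle points can also be compared atom by atom, beginning with the nitrogen that bears the ester group. Here the charge on N1 at the transition state of the substituted carbon at substituted nitrogen path, -0.22 e, is more negative than that at the transition state of the substituted carbon at terminal nitrogen path, -0.19 e. At the other end of the azide, the charge on N7 at the transition state of the substituted carbon at terminal nitrogen path, -0.10 e, and that at the transition state of the substituted carbon at substituted nitrogen path, -0.10 e, are about the same. The carbons of the alkene then show C3 with a charge of -0.21 e at the transition state of the substituted carbon at terminal nitrogen path and C6 with a charge of 0.02 e. The rival saddle point has C3 with a charge of -0.28 e at the transition state of the substituted carbon at substituted nitrogen path and C6 with a charge of 0.10 e.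

Next come the finished rings. For the two products, the reaction energy in electronic energy between the separate, relaxed molecules of the two sides at ωB97M-V/def2-TZVP//B3LYP-D3(BJ)/def2-SVP in the gas phase on the substituted carbon at substituted nitrogen path, -31.4 kcal/mol, is lower than that on the substituted carbon at terminal nitrogen path, -29.2 kcal/mol. In a second comparison of the two barriers, the barrier in electronic energy above the separated molecules at B3LYP-D3(BJ)/def2-SVP in the gas phase on the substituted carbon at terminal nitrogen path, 12.8 kcal/mol, and that on the substituted carbon at substituted nitrogen path, 12.8 kcal/mol, are about the same.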